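At the reactant end of the path no bond has started to change, and the atoms stand as on the left of this scheme: `Fc1c(F)c(F)c([N+:4]([CH-:9][CH:5]=[CH2:6])=[CH2:2])c(F)c1F>>Fc1c(F)c(F)c([N:4]2[CH:9]=[CH:5][CH2:6][CH2:2]2)c(F)c1F`. N4 carries three groups: a benzene ring with five fluorine atoms, the methylene carbon C2, joined to N4 by a double bond, and C9. N4 bears the formal positive charge, C9 the formal negative charge. C9 is joined to C5, and C5 is joined by a double bond to the terminal methylene carbon C6. The chain C2, N4, C9, C5, C6 has a methylene carbon at each of its two ends.

As drawn, from left to right, this step is a 1,5-electrocyclisation of a C-vinyl azomethine ylide.

The drawing on the right has a five-membered ring, and the fluorinated benzene ring stands there unchanged. C2-C6 forms and closes that ring. N4-C2 drops to a single bond, C5-C6 drops to a single bond, and C9-C5 rises to a double bond. On the right, N4 and C9 carry no formal charge.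

Energies and bond orders come in from here on. Barriers are counted from the minimum at the reactant end of the path; unless something else is named they are given in electronic energy, in the gas phase, at B3LYP-D3(BJ)/def2-SVP. The bond orders are of Wiberg's kind, in the IAO basis. Where does the transition state lie? The transition state lies at 35% of the stretch of the path in which the bonds change.

How high is it? The climb comes out as an 8.8 kcal/mol barrier in electronic energy above the minimum at the reactant end of the path at B3LYP-D3(BJ)/def2-SVP in the gas phase, with an 8.0 kcal/mol barrier in electronic energy above the minimum at the reactant end of the path at ωB97M-V/def2-TZVP//B3LYP-D3(BJ)/def2-SVP in the gas phase beside it.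

Which distance separates C2 and C6 at the top of the climb, and which bond order do they have? For these two atoms, at 35% of the stretch of the path in which the bonds change the electronic energy at B3LYP-D3(BJ)/def2-SVP in the gas phase is 8.8 kcal/mol above the minimum at the reactant end of the path, with C2-C6 at 2.52 Å (bond order 0.43).

How far has the bond change come at this point? Judged by how far the bond change has come at the transition state, 30% (under 40% early, over 60% late), the transition state is early; the per cent of the stretch says where it lies on the way, which is another measure. Along the path the bonds change in one stage.

At which point of the stretch has C2-C6 gone through the middle of its change? C2-C6 reaches half of its change at 49% of the stretch of the path in which the bonds change.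

Beside C2-C6, the bonds to keep in view are N4-C2, C9-C5 and C5-C6.

What do C2 and C6 show near the end of that stretch? Once more at this bond, at 98% of the stretch of the path in which the bonds change the electronic energy at B3LYP-D3(BJ)/def2-SVP in the gas phase is 30.1 kcal/mol below the minimum at the reactant end of the path, with C2-C6 at 1.77 Å (bond order 0.96). At 98% of that stretch the path is not yet at its end: the energy there lies 15.2 kcal/mol above the minimum at the product end of the path. The step has a reaction energy of -45.3 kcal/mol in electronic energy between the minima at the two ends of the path at B3LYP-D3(BJ)/def2-SVP in the gas phase.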